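Put yourself in the seat of somebody who sees only the two drawn molecules. The forecaster thought at once of an insertion, with the nitroso nitrogen pushing itself into a single bond of the other molecule. Before we go on with that reasoning, look at the drawings yourself, `[O:7]=[N:9][NH2:5]` and `C[NH:8][C:2]#N`. You need names for them: partner A is `[NH2:5][N:9]=[O:7]`, which bears N5, O7 and N9, and partner B is `C[NH:8][C:2]#N`, which bears C2 and N8. The product is `C[NH:8][N+:9]([O-:7])([C:2]#N)[NH2:5]`. What has to happen? C2-N9 forms, N8-N9 forms, and N8-C2 breaks. In the product N9 carries four neighbours and a formal positive charge, and O7 carries the formal negative charge. At the saddle point C2, N8 and N9 make a ring of three atoms.

Now back to the forecast. The forecaster reasoned that the nitroso nitrogen would take up electrons and pass them on to the oxygen. It reasoned that the lone pair on the amine nitrogen would be the attacking pair, though partly tied up with the cyano group. The forecaster pictured the cyano carbon migrating as a group short of electrons, and it thought that this would go badly with the lone pair already on the receiving nitrogen. The product, with charges separated around a nitrogen with four neighbours, was expected to lie above the starting molecules in energy. From a poor orbital match and such an outcome the forecaster concluded that the barrier should be high. How should the saddle point look, then? The forecaster argued that it should look like the product. The new nitrogen-nitrogen bond was expected to be already short, and the bond being cut was expected to be stretched beyond its usual length, with the cyano carbon bridging the two nitrogens.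

So much for the view from the structures alone. Turn to the optimised saddle point and take the bond that is cut. It starts with N8-C2 at 1.33 Å at the reactant end of the path, and the calculation finds N8-C2 at 1.90 Å at the transition state. The forecast of 1.90 Å for N8-C2 was exactly right, which counts as a hit. And the contact between the two nitrogens? The same geometry has N8-N9 at 2.04 Å, against N8-N9 at 1.51 Å at the product end of the path. On this distance, the blind forecast of 1.60 Å for N8-N9 at the transition state was 0.44 Å too short. The third side of the ring shows C2-N9 at 1.41 Å.

Lengths tell you where the atoms are; how far have the bonds themselves come? A word on definitions: bond orders are Wiberg bond orders in the IAO basis and charges are IAO charges, at B3LYP-D3(BJ)/def2-SVP. With that settled, C2-N9 has made 97% of its change in bond order at the transition state, and N8-C2 has made 76% of its change in bond order. For the remaining bond, N8-N9 has made 46% of its change in bond order. Over the whole set, the three forming and breaking bonds have made 73% of their change in bond order on average. As to where on the path this saddle point sits, the blind forecast that the transition state would be late holds: this is a late transition state.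

Which motion carries the system over the top? The saddle point has a single imaginary frequency of 461i cm-1, and in it N8-C2 makes up 86% of the stretching of the three forming and breaking bonds in the imaginary mode.

What does it cost to get there? You need the convention: barriers are counted from the separated molecules; unless something else is named they are given in electronic energy, in the gas phase, at ωB97M-V/def2-TZVP//B3LYP-D3(BJ)/def2-SVP. Split the climb between the two molecules: the 5.6 kcal/mol of electronic energy to distort partner A, the 79.0 kcal/mol of electronic energy to distort partner B and the electronic interaction energy of -8.4 kcal/mol between them add up to the barrier of 76.2 kcal/mol in electronic energy above the separated molecules at B3LYP-D3(BJ)/def2-SVP in the gas phase. The single-point energy on that geometry yields an 85.9 kcal/mol barrier in electronic energy above the separated molecules at ωB97M-V/def2-TZVP//B3LYP-D3(BJ)/def2-SVP in the gas phase. For the height, the blind forecast of 48.0 kcal/mol for the barrier in electronic energy above the separated molecules at ωB97M-V/def2-TZVP//B3LYP-D3(BJ)/def2-SVP in the gas phase was 37.9 kcal/mol too low.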